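At the reactant end of the path, where no bond has yet started to change, the whole system is one molecule, the left side of the reaction as drawn: `C1CC([C@@H:2]2[O:7][O:5][O:6][CH2:9]2)C1>>[O:6]=[CH2:9].C1CC(/[CH:2]=[O+:7]\[O-:5])C1`. As drawn, from left to right, this step is a cycloreversion of a primary ozonide to a carbonyl oxide and a carbonyl compound.

The reactant, `C1CC([C@@H:2]2[O:7][O:5][O:6][CH2:9]2)C1`, holds a five-membered ring whose atoms run in sequence C2, O7, O5, O6 and C9, with C9 joined back to C2. Three oxygen atoms stand in an unbroken chain. O7 is attached to C2, O6 is attached to C9, and O5 sits in the middle, bonded to these two oxygens alone. The two ring carbons are linked directly by C2-C9, and they differ in what they carry. C9 is a methylene end, with two hydrogens and no other group. C2 bears one hydrogen and a cyclobutyl group, joined through one carbon of that four-membered ring, and it is the stereocentre of the reactant as drawn. None of the bonds of the cyclobutyl group stands among those that change, and the group passes unaltered into a product.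

Two bonds break. C2-C9 breaks, and the five-membered ring is left with no carbon-carbon link. O5-O6 breaks, and the oxygen chain is cut between its middle atom and O6. The ring thereby comes apart into two fragments. One fragment holds C9 and O6: C9 keeps its two hydrogens, O6-C9 rises to a double bond, and the result is the carbonyl compound `C=O`, formaldehyde. The other fragment holds C2, O7 and O5: C2-O7 rises to a double bond, and O5 stays attached to O7 as a terminal oxygen. This is the carbonyl oxide `[O-:5]/[O+:7]=[CH:2]\C1CCC1`, drawn with a formal positive charge on O7 and a formal negative charge on O5, whereas the reactant is drawn with no formal charges. C2 keeps its hydrogen and its cyclobutyl group, so the substituted carbon ends up in the carbonyl oxide and the methylene end leaves in the carbonyl compound.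

Energies are electronic, at B3LYP-D3(BJ)/def2-SVP in the gas phase, counted from the minimum at the reactant end of the path; how far a bond has come means the share made of its change in Wiberg bond order between the path's two ends. The barrier comes to 16.7 kcal/mol, the reaction energy to -6.1 kcal/mol. The saddle point in numbers: C2-C9 1.88 Å (bond order 0.52) and O5-O6 2.12 Å (bond order 0.34). The 32 steps of its class, computed alike, have a median of 54% for how far the two breaking bonds have come at the saddle point, and eight of ten lie between 53% and 58%; here it is 56% on the mean: this step lies inside that span. Up to a reaction energy of -10.1 kcal/mol, their median, these steps make up the more downhill half, with saddle points at a median of 54%; the other half at 56%: in this class the bonds have come less far at the saddle points of the more downhill steps; this step is of the less downhill half. Beside two other classes computed alike, from the most downhill on, each with its median reaction energy and the median of how far the bonds have come at its saddle points: 158 steps of the kind a 1,3-dipolar cycloaddition of an azimine to an alkyne: -51.5 kcal/mol, 30%; this step's own class, 32 steps: -10.1 kcal/mol, 54%; 158 steps of the kind a loss of carbon monoxide from a furan-2,3-dione to an alpha-oxoketene: +18.8 kcal/mol, 69%. In 0 of every 100 steps of this step's class the bond that stands in C2-C9's place is further along at the saddle point than the one in O5-O6's, in 91 the other way round; in 9 the two are level or no call can be made; in this step O5-O6 is the further along.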